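`CC(C)(C)OC(=O)[CH:2]=[N+:4]=[N-:7].FC(F)(F)C[C:8]#[CH:9]`

Notes to self on one step. Start with what is drawn. C2 carries one hydrogen and a tert-butyl ester group, and it heads the chain C2, N4, N7, with the formal plus on N4 and the formal minus on N7. The other partner has a triple bond between C8 and C9. C9 is the terminal carbon and keeps its hydrogen, while C8 carries a methylene that leads on to a trifluoromethyl group.

The whole thing as drawn: `CC(C)(C)OC(=O)[CH:2]=[N+:4]=[N-:7].FC(F)(F)C[C:8]#[CH:9]>>CC(C)(C)OC(=O)[C@H:2]1[N:4]=[N:7][C:8](CC(F)(F)F)=[CH:9]1`.

As drawn, from left to right, this step is a 1,3-dipolar cycloaddition of a diazo compound to an alkyne.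

Two bonds form, C2-C9 and N7-C8. The product ring has five atoms: C2, N4, N7, C8 and C9. In it C2 is a saturated carbon still bearing the ester group, N4 and N7 share a double bond, and C8 and C9 share a double bond.

What height of climb should these structures give? Take the reasoning of a blind forecast here. The forecaster reasoned that the ester group on C2 would pull electron density out of the dipole. It reasoned that C2 would then be less nucleophilic and the addition slower. The forecaster thought that the trifluoromethyl group would withdraw through one methylene. It expected a mildly electron-poor alkyne and a partial compensation from that.

And the energy of the whole step? The forecaster reasoned that the step would trade two pi bonds for two sigma bonds and form a ring. It argued that the dipole would lose its conjugation with the ester group. It concluded that the step should run downhill, though that loss should temper the drop.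

Now the climb itself. Unless something else is named, an energy here is an electronic energy at ωB97M-V/def2-TZVP on geometries from B3LYP-D3(BJ)/def2-SVP in the gas phase and a barrier is counted from the separated molecules. The calculation finds a 17.7 kcal/mol barrier in electronic energy above the separated molecules at ωB97M-V/def2-TZVP//B3LYP-D3(BJ)/def2-SVP in the gas phase. The blind forecast of 15.0 kcal/mol for the barrier in electronic energy above the separated molecules at ωB97M-V/def2-TZVP//B3LYP-D3(BJ)/def2-SVP in the gas phase came out 2.7 kcal/mol too low.

Next, the level of theory. Level after level on the same structures (the saddle point and the minima on both sides, from B3LYP-D3(BJ)/def2-SVP), the barrier in electronic energy above the separated molecules in the gas phase reads 13.1 kcal/mol at B3LYP-D3(BJ)/def2-SVP, 17.9 kcal/mol at M06-2X/6-311+G(d,p), 15.9 kcal/mol at PBE0-D3(BJ)/def2-TZVP and 17.7 kcal/mol at ωB97M-V/def2-TZVP. Against the geometry's own level, in electronic energy in the gas phase, the change from B3LYP-D3(BJ)/def2-SVP to M06-2X/6-311+G(d,p)//B3LYP-D3(BJ)/def2-SVP raises the barrier, counted from the separated molecules, by 4.8 kcal/mol. Beside it, in electronic energy in the gas phase, the change from B3LYP-D3(BJ)/def2-SVP to PBE0-D3(BJ)/def2-TZVP//B3LYP-D3(BJ)/def2-SVP raises the barrier, counted from the separated molecules, by 2.8 kcal/mol.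

Continuum solvent comes last. The barrier, counted from the separated molecules, rises by 1.5 kcal/mol on the way from the gas phase into a conductor-like polarizable continuum model of toluene, at B3LYP-D3(BJ)/def2-SVP, in electronic energy. Next to it, the barrier, counted from the separated molecules, moves by 0.8 kcal/mol on the way from the gas phase into the SMD (solvation model based on density) continuum model of toluene, at B3LYP-D3(BJ)/def2-SVP, in electronic energy: the two values count as about the same. Then, the barrier, counted from the separated molecules, rises by 2.6 kcal/mol on the way from the gas phase into a conductor-like polarizable continuum model of acetonitrile, at B3LYP-D3(BJ)/def2-SVP, in electronic energy. And finally, the barrier, counted from the separated molecules, rises by 1.7 kcal/mol on the way from the gas phase into the SMD (solvation model based on density) continuum model of acetonitrile, at B3LYP-D3(BJ)/def2-SVP, in electronic energy.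

Where does the step lead? The step ends with a reaction energy that comes to -49.7 kcal/mol in electronic energy between the separate, relaxed molecules of the two sides at ωB97M-V/def2-TZVP//B3LYP-D3(BJ)/def2-SVP in the gas phase. For that end of the step, the blind forecast of -33.0 kcal/mol for the reaction energy in electronic energy between the separate, relaxed molecules of the two sides at ωB97M-V/def2-TZVP//B3LYP-D3(BJ)/def2-SVP in the gas phase came out 16.7 kcal/mol too high. The path has a reaction energy that comes to -44.5 kcal/mol in electronic energy between the minima at the two ends of the path at ωB97M-V/def2-TZVP//B3LYP-D3(BJ)/def2-SVP in the gas phase. The calculation adds a reaction energy that comes to -40.1 kcal/mol in electronic energy between the minima at the two ends of the path at B3LYP-D3(BJ)/def2-SVP in the gas phase.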